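`C[C:6]([CH3:1])=[C:5](C)[C:3](c1ccco1)=[O:7]`

C6 carries two methyl groups, and C1 is the carbon of one of them. C5, its neighbour across the double bond, carries a third methyl group and is joined to C3. C3 carries a furan ring and the carbonyl oxygen O7. Trust nothing yet beyond the drawing: `C[C:6]([CH3:1])=[C:5](C)[C:3](c1ccco1)=[O:7]>>C[C:6](=[CH2:1])/[C:5](C)=[C:3](/c1ccco1)[OH:7]`.

The step drawn here, read from left to right, is a [1,5] sigmatropic shift of hydrogen from a methyl group, cis to the carbonyl group, to the oxygen of an enone or enal, giving a dienol.

Read off the two sides, the new bond H1-O7 forms and H1-C1 breaks. C1-C6 rises to a double bond and C6-C5 drops to a single bond. C5-C3 rises to a double bond and C3-O7 drops to a single bond.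

What can be inferred from these structures alone? The forecaster pictured H1 crossing from C1 to O7 inside a ring of H1, C1, C6, C5, C3 and O7. It reasoned that the double bond and the carbonyl would relay the electrons during the shift. The forecaster argued that partial loss of the carbon-hydrogen bond and distortion of the ring would both cost energy at the saddle point, and it judged the barrier from those costs. The hydrogen was expected to stand roughly midway between C1 and O7 at the saddle point. Cleavage and formation should advance together, and the path should run smoothly with no intermediate or shoulder.

Now the atoms themselves, as computed. Energies are given in electronic energy at B3LYP-D3(BJ)/def2-SVP in the gas phase and a barrier is counted from the minimum at the reactant end of the path, unless something else is named. Further, the bond orders are of Wiberg's kind, in the IAO basis.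

Where does H1 stand between C1 and O7 at the opening of the stretch? 8% of the way along the stretch of the path in which the bonds change, the electronic energy at B3LYP-D3(BJ)/def2-SVP in the gas phase lies 10.1 kcal/mol above the minimum at the reactant end of the path; H1-O7 measures 1.79 Å (bond order 0.05), H1-C1 measures 1.10 Å (0.87).

And the top of the climb: where does it lie? The transition state comes at 46% of the stretch of the path in which the bonds change.

A second measure of position, this one in bond order: the blind forecast that the transition state would be central holds: the two forming and breaking bonds have made 54% of their change in bond order at the transition state, on average: by that measure (under 40% early, over 60% late) it is central; where it lies on the way, in per cent of the stretch, is another measure.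

Does H1-C1 stand apart from H1-O7 at that saddle point? H1-C1 and H1-O7 are about equally far along at the transition state.

The sequence along the path: the blind forecast that the two bonds would change together along the path is left without a verdict here.

What of the overall shape of the path? The forecast that the path would run in one stage holds: the path runs in one stage.

How high does the saddle point stand? The calculation gives a barrier of 30.6 kcal/mol above the minimum at the reactant end of the path, in electronic energy at ωB97M-V/def2-TZVP//B3LYP-D3(BJ)/def2-SVP in the gas phase. The path's own figure is a barrier of 26.0 kcal/mol above the minimum at the reactant end of the path, in electronic energy at B3LYP-D3(BJ)/def2-SVP in the gas phase. The blind forecast of 37.0 kcal/mol for the barrier in electronic energy above the minimum at the reactant end of the path at B3LYP-D3(BJ)/def2-SVP in the gas phase lies 11.0 kcal/mol over the calculated value.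

Past the saddle point, what remains of H1-C1, and how firmly does O7 hold H1? 77% of the way along the stretch of the path in which the bonds change, the electronic energy at B3LYP-D3(BJ)/def2-SVP in the gas phase lies 17.4 kcal/mol above the minimum at the reactant end of the path; H1-O7 measures 0.99 Å (bond order 0.72), H1-C1 measures 1.71 Å (0.12). The point at 77% of that stretch is not the path's end: its energy stands 6.8 kcal/mol above the minimum at the product end of the path. The step has a reaction energy that comes to 10.6 kcal/mol between the minima at the two ends of the path, in electronic energy at B3LYP-D3(BJ)/def2-SVP in the gas phase.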